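Notes to self, starting from the drawing of `C/[CH:9]=[CH:4]/[CH2:2][CH2:8]/[CH:1]=[CH:3]/c1ccc(O)cc1`. C9 carries a methyl group and C3 carries a para-hydroxyphenyl group, and these two carbons are the outer ends of the two alkenes. Both double bonds are drawn trans. The chain runs C9, C4, C2, C8, C1, C3, six carbons in a row, with C2 and C8 as the two methylene carbons in the middle.

What has to change is plain from the atoms: C9-C3 forms and C2-C8 breaks. C9-C4 and C1-C3 each drop to a single bond, while C4-C2 and C8-C1 each rise to a double bond. In the product C9 and C3 are neighbours, and each bears a vinyl group.

The fork is a matter of shape and not of bonds. Both paths change the same bonds, and on both the reacting atoms form a ring of six atoms at the transition state. One path goes through a chair and ends at `[CH2:2]=[CH:4][C@@H:9](C)[C@@H:3]([CH:1]=[CH2:8])c1ccc(O)cc1`. The other goes through a boat and ends at `[CH2:2]=[CH:4][C@H:9](C)[C@@H:3]([CH:1]=[CH2:8])c1ccc(O)cc1`. As drawn, these two products have the same connectivity and differ in the configuration at C9.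

The forecaster reasoned that in the chair the methyl and aryl groups would both sit pseudo-equatorial and away from each other. The forecaster pictured the boat with its two allyl halves eclipsed and with those two groups forced closer together. The forecaster thought that the substituents would slightly amplify the ordering through the aryl group. The forecaster expected that the chair transition state would lie below the boat one by a gap typical of such acyclic rearrangements and nudged somewhat upward by the substituents.

The level is ωB97M-V/def2-TZVP//B3LYP-D3(BJ)/def2-SVP in the gas phase, the energies are given in electronic energy and a barrier is counted from the reactant at its lowest located minimum, unless something else is named. The blind forecast that the chair path would have the lower barrier holds: the barrier in electronic energy above the reactant at its lowest located minimum at ωB97M-V/def2-TZVP//B3LYP-D3(BJ)/def2-SVP in the gas phase on the chair path, 39.5 kcal/mol, is lower than that on the boat path, 47.9 kcal/mol. On the size of the gap, the blind forecast of 6.5 kcal/mol for the gap by which the chair path would lie below the other, both barriers taken in electronic energy above the reactant at its lowest located minimum at ωB97M-V/def2-TZVP//B3LYP-D3(BJ)/def2-SVP in the gas phase, came out 1.9 kcal/mol too small, which counts as a hit.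

Now into the chair transition state. Bond orders are Wiberg bond orders in the IAO basis, at B3LYP-D3(BJ)/def2-SVP. Here C9-C3 has covered 45% of the way to its product bond order at the chair transition state, and C2-C8 has covered 65% of the way to its product bond order.

Over to the boat path, with the same two bonds. There C9-C3 has covered 36% of the way to its product bond order at the boat transition state, and C2-C8 has covered 73% of the way to its product bond order. At the boat transition state, C9-C3 is less advanced than C2-C8. For where the saddle points sit along the way, the transition state is central in both paths.

Now the verdict on the two paths: the chair path is favoured over the boat path, of the paths computed. The barrier in electronic energy above the reactant at its lowest located minimum at ωB97M-V/def2-TZVP//B3LYP-D3(BJ)/def2-SVP in the gas phase of the chair path lies 8.4 kcal/mol below that of the boat path.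

What sets the two saddle points apart? Taking the two bonds as a pair, the mean share of their change in bond order that the two forming and breaking bonds have made at the boat transition state, 54%, and that at the chair transition state, 55%, are about the same. The balance between them is the next thing to look at, and here the synchronicity at the boat transition state, 0.66, is smaller than that at the chair transition state, 0.82.

Then the product side, where the two paths end at their different configurations at C9: the reaction energy in electronic energy between the reactant and the product, each at its lowest located minimum at ωB97M-V/def2-TZVP//B3LYP-D3(BJ)/def2-SVP in the gas phase on the boat path, 5.4 kcal/mol, and that on the chair path, 4.9 kcal/mol, are about the same. One more look at the barriers, this time from the geometry's own method: the barrier in electronic energy above the reactant at its lowest located minimum at B3LYP-D3(BJ)/def2-SVP in the gas phase on the boat path, 39.8 kcal/mol, is higher than that on the chair path, 34.1 kcal/mol.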